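I begin with the step as drawn: `N#Cc1cccc([C:6]2=[CH:4][C@H:2]3CC[C@@H:8]2[C:7]3=[O:5])c1>>N#Cc1cccc([C:6]2=[CH:8]CC[CH:2]=[CH:4]2)c1.[C-:7]#[O+:5]`. C7 is a ketone carbon, double-bonded to O5, and it bridges C2 and C8. C2 and C8 each carry one hydrogen. C8 is bonded to C6, and C6 carries the benzene ring with the cyano group. C6 is double-bonded to C4, and C4 is bonded to C2. Two methylene groups link C2 and C8 on the other side. So a six-membered ring carries a one-carbon bridge.

As drawn, from left to right, this step is a cheletropic loss of carbon monoxide from a cyclic ketone to a diene.

Now I go through the bonds. C2-C7 breaks. C8-C7 breaks. C7 leaves with O5 as carbon monoxide, and C7-O5 rises to a triple bond. C2-C4 rises to a double bond. C6-C8 rises to a double bond. C4-C6 drops to a single bond. The cyano-bearing benzene ring stays on C6 in the product.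

That settles the bookkeeping and leaves the energy open. How high is the saddle point? From where do I count it? How far does the number move from one level of theory to another? And where does the step end?

I fix the convention now: barriers are counted from the reactant at its lowest located minimum; unless something else is named they are given in electronic energy, in the gas phase, at ωB97M-V/def2-TZVP//B3LYP-D3(BJ)/def2-SVP. The saddle point carries a barrier in electronic energy above the reactant at its lowest located minimum at ωB97M-V/def2-TZVP//B3LYP-D3(BJ)/def2-SVP in the gas phase that comes to 37.5 kcal/mol.

Next comes the starting point. The reactant is a single molecule. The minimum at the reactant end of the path is a starting point of its own. The same saddle point also has a barrier in electronic energy above the minimum at the reactant end of the path at ωB97M-V/def2-TZVP//B3LYP-D3(BJ)/def2-SVP in the gas phase that comes to 37.4 kcal/mol.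

I turn to the level of theory and set the values side by side. On the geometries optimised at B3LYP-D3(BJ)/def2-SVP, the saddle point's and those of the minima on both sides, the barrier in electronic energy above the reactant at its lowest located minimum in the gas phase comes to 34.4 kcal/mol at B3LYP-D3(BJ)/def2-SVP, 36.0 kcal/mol at M06-2X/6-31G(d), 39.4 kcal/mol at ωB97X-D/def2-TZVP and 37.5 kcal/mol at ωB97M-V/def2-TZVP.

I take the shifts one at a time. In electronic energy in the gas phase, the change from B3LYP-D3(BJ)/def2-SVP to M06-2X/6-31G(d)//B3LYP-D3(BJ)/def2-SVP raises the barrier, counted from the reactant at its lowest located minimum, by 1.7 kcal/mol. I move on to the second comparison. In electronic energy in the gas phase, the change from B3LYP-D3(BJ)/def2-SVP to ωB97X-D/def2-TZVP//B3LYP-D3(BJ)/def2-SVP raises the barrier, counted from the reactant at its lowest located minimum, by 5.0 kcal/mol.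

That leaves the end of the path. The step has a 5.8 kcal/mol reaction energy in electronic energy between the minima at the two ends of the path at ωB97M-V/def2-TZVP//B3LYP-D3(BJ)/def2-SVP in the gas phase. The step also has an 8.1 kcal/mol reaction energy in electronic energy between the minima at the two ends of the path at B3LYP-D3(BJ)/def2-SVP in the gas phase.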